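What happens to the atoms in this step, and what can be said of its barrier?

Look at the drawing, `c1cc[c:4]([O:8]/[CH:7]=[N:3]/c2ccoc2)cc1>>c1cc[c:4]([N:3](c2ccoc2)[CH:7]=[O:8])cc1`. The step drawn here, read from left to right, is a Chapman rearrangement.

On the left stands an imidate. C4 is a carbon of a phenyl ring and carries O8; besides O8, it is bonded only to its two ring neighbours, so it bears no hydrogen. O8 is joined to C7, a carbon with one hydrogen, and C7 is double-bonded to N3. N3 carries a furan ring, attached through a ring carbon that is separated from the furan oxygen by one further carbon. O8 and N3 are both bonded to C7 on each side of the arrow, which places the old and the new partner of C4 one carbon apart.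

On the right stands a formamide. Its N3 holds three substituents: the phenyl ring through C4, the furan ring, and the formyl group made up of C7 and O8. C4-N3 forms and C4-O8 breaks. C7-N3 drops to a single bond, and O8-C7 rises to a double bond.

The barriers told here are electronic energies, all at B3LYP-D3(BJ)/def2-SVP; a solvent model enters by single points alone, on the geometries optimised in the gas phase; barriers are heights above the reactant at its lowest located minimum. From the gas phase to a conductor-like polarizable continuum model of acetonitrile this step's barrier goes from 45.4 kcal/mol to 43.5 kcal/mol; the shift with the change of medium is -1.9 kcal/mol. Among the steps counted for the class, 151 in all, a median shift of -2.1 kcal/mol is found, and a span of -3.5 kcal/mol to -1.1 kcal/mol for eight of ten; this step, itself counted, lies within that span. For a further step that belongs to this class, to get the barrier in the conductor-like model of acetonitrile, take 2.1 kcal/mol off the one in the gas phase, the margin being 1.4 kcal/mol, the farthest that the span runs from its median; the margin is on the shift alone, not on how true the continuum model is; the margin of this class is larger than half of its median shift (1.4 kcal/mol against 2.1 kcal/mol): in eight of ten counted steps the barrier shifts the same way, by -3.5 kcal/mol at one end and -1.1 kcal/mol at the other. Carried out on this step, the rule gives 45.4 kcal/mol less 2.1 kcal/mol, that is 43.3 kcal/mol, beside 43.5 kcal/mol computed in the conductor-like model of acetonitrile; the two lie 0.2 kcal/mol apart, inside the margin; the barrier in the gas phase, left as it is, lies 1.9 kcal/mol from the value computed in the conductor-like model of acetonitrile.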